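`C[N:5]([C:1](c1cccc(C#N)c1)=[O:7])[SiH:3](C)C>>C/[N:5]=[C:1](\c1cccc(C#N)c1)[O:7][SiH:3](C)C`

`C[N:5]([C:1](C(F)F)=[O:7])[SiH:3](C)C>>C/[N:5]=[C:1](\C(F)F)[O:7][SiH:3](C)C`

Each of the two reactions drawn here, read from left to right, is a 1,3-shift of a silyl group from nitrogen to oxygen.

The reacting frame is the same in both. The carbonyl carbon C1 is doubly bonded to O7 and singly bonded to N5, and N5 carries a methyl group and the silicon atom Si3, which in turn bears two methyl groups and one hydrogen. Each starting molecule is a silyl amide. In the 3-cyanophenyl member and in the difluoromethyl member alike, the Si3-O7 bond forms and the Si3-N5 bond breaks, while N5-C1 rises to a double bond and C1-O7 drops to a single bond. The one group that is changed stands on C1, the atom whose bonds to N5 and O7 change in order while it keeps the same three neighbours. In the 3-cyanophenyl member this group is a benzene ring joined to C1 through one ring carbon; its cyano group stands meta to that carbon, with the cyano carbon four bonds from C1. In the difluoromethyl member the group is a single carbon joined to C1, bearing two fluorine atoms and one hydrogen, with each fluorine two bonds from C1. Each product is a silyl imidate: N5 keeps its methyl group, O7 links C1 to Si3, and the group on C1 is as it was in the reactant.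

The energies in both media rest on the geometries optimised in the gas phase; the kind of energy and the level stay the same throughout: electronic energy, at B3LYP-D3(BJ)/def2-SVP; the two barriers have the same kind of zero: the reactant at its lowest located minimum; two barriers that lie 1.0 kcal/mol or less apart count as too close to call.

For the 3-cyanophenyl member the barrier in the gas phase is 15.0 kcal/mol, for the difluoromethyl member it is 18.4 kcal/mol: the two lie 3.4 kcal/mol apart, and the 3-cyanophenyl member has the lower barrier.

The 3-cyanophenyl member comes to a barrier of 15.7 kcal/mol in a conductor-like polarizable continuum model of acetonitrile, the difluoromethyl member to one of 19.4 kcal/mol; between the two lies a gap of 3.7 kcal/mol, the 3-cyanophenyl member being the lower.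

From the gas phase to the conductor-like model of acetonitrile the 3-cyanophenyl member's barrier moves by +0.7 kcal/mol and the difluoromethyl member's by +1.0 kcal/mol; the difluoromethyl member's barrier less the 3-cyanophenyl member's makes a gap of +3.4 kcal/mol before the change and of +3.7 kcal/mol after, a move of 0.3 kcal/mol.

Across 244 counted pairs of 171 reactions in this class, a single barrier moves by a median of 0.8 kcal/mol, the gap of a pair by a median of 0.2 kcal/mol, signs left aside; eight of ten gaps stay within 0.5 kcal/mol; the order that is called in the gas phase, in 162 pairs, stands in the conductor-like model of acetonitrile in 152, is turned round in none and is too close to call in 10; this pair is among those counted.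

With a further pair of the class in view, the gap in the gas phase stands for the gap in the conductor-like model of acetonitrile, give or take 0.5 kcal/mol in eight cases of ten; the barriers themselves move at least twice as far: 0.8 kcal/mol in the median against 0.2 kcal/mol; these numbers leave aside how near the continuum model comes to the truth.

Here the gap moves by 0.3 kcal/mol, which is within the allowance of 0.5 kcal/mol; the pair's order holds: the 3-cyanophenyl member has the lower barrier in the gas phase and in the conductor-like model of acetonitrile.

How often such an estimate holds was counted on some computed cases of the class; for further cases it may hold less often.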